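`CC(C)C(C)(C)[C:3]#[CH:9].C[S:1][OH:7]>>CC(C)C(C)(C)/[CH:3]=[CH:9]/[S@@:1](C)=[O:7]`

`CCC(=O)C(C)(C)[C:3]#[CH:9].C[S:1][OH:7]>>CCC(=O)C(C)(C)/[CH:3]=[CH:9]/[S@:1](C)=[O:7]`

Read from left to right, both reactions drawn here are of one class: each is a syn addition of a sulfenic acid to an alkyne over five centres, giving the vinyl sulfoxide.

The isopropyl member and the propanoyl member share the sulfenic acid, the alkyne end and the carbon next to it. The acid is methanesulfenic acid: S1 carries a methyl group and the oxygen O7, and O7 carries H7. The alkyne is terminal: C9 is the end carbon with its own hydrogen, C3 is the inner alkyne carbon, and a triple bond joins the two. C3 is bonded to a quaternary carbon with two methyl groups on it. In both reactions two bonds form and one breaks: O7-H7 breaks, C3-H7 forms, and C9-S1 forms. A double bond joins C3 and C9 in the product. O7 stays on S1 and is the sulfoxide oxygen there. The one change is the fourth substituent on the quaternary carbon: an isopropyl group in the isopropyl member, and in the propanoyl member a propanoyl group, a ketone whose carbonyl carbon is bonded to the quaternary carbon. So the changed group stands on the carbon next to C3. Each product is a vinyl sulfoxide, with the quaternary carbon on C3 and S1 on C9 trans across the double bond.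

Every barrier below is computed at B3LYP-D3(BJ)/def2-SVP in the gas phase; either member's barrier starts from the separated molecules; each structure is optimised at B3LYP-D3(BJ)/def2-SVP, and the harmonic frequencies are computed on it at the same level; a gap is called only where it is larger than 1.0 kcal/mol; to get the zero-point-corrected energy, the harmonic vibrations' zero-point energy is added to the electronic energy.

The isopropyl member's barrier stands at 10.0 kcal/mol and the propanoyl member's at 8.6 kcal/mol in electronic energy; the gap is 1.4 kcal/mol, and the lower barrier is the propanoyl member's.

The isopropyl member comes to a barrier of 8.4 kcal/mol in the zero-point-corrected energy, the propanoyl member to one of 7.4 kcal/mol; the gap, 1.0 kcal/mol, is too close to call.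

From electronic energy to the zero-point-corrected energy the isopropyl member's barrier moves by -1.6 kcal/mol and the propanoyl member's by -1.2 kcal/mol; the gap between the two, counted as the propanoyl member's barrier less the isopropyl member's, changes from -1.4 kcal/mol to -1.0 kcal/mol, by 0.4 kcal/mol.

With 208 pairs of 166 reactions of this class counted, the sizes of the moves have these medians: 1.3 kcal/mol for a barrier, 0.2 kcal/mol for a gap; for eight of ten gaps the move is 0.4 kcal/mol or less; where the gap is called in electronic energy, in 96 pairs, the order holds in the zero-point-corrected energy in 91, turns in none and is too close to call in 5; this pair is among those counted.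

Should a further pair of this class come up, the gap in the zero-point-corrected energy is usually found within 0.4 kcal/mol of the gap in electronic energy; against a gap's 0.2 kcal/mol, a barrier's own median move is 1.3 kcal/mol: twice as much or more; these numbers leave aside how near the harmonic treatment comes to the truth.

For this pair the gap's move is 0.4 kcal/mol: within the 0.4 kcal/mol that covers eight cases of ten; and the order that is called in electronic energy cannot be called in the zero-point-corrected energy.

How often such an estimate holds was counted on some computed cases of the class; for further cases it may hold less often.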